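Exam question: in the step `FC(F)(F)[C:8](/[CH:5]=[CH:2]\[CH3:9])=[CH:4]\c1ccccc1>>FC(F)(F)/[C:8](=[CH:5]/[CH:2]=[CH2:9])[CH2:4]c1ccccc1`, which bonds change, and how high is the barrier?

C9 is a methyl carbon on C2, C4 bears the phenyl ring and one hydrogen, and C8, next to C4, bears the trifluoromethyl group. C2 and C5 each carry one hydrogen. The five carbons C9, C2, C5, C8 and C4 form an open chain, with double bonds at C2-C5 and C8-C4 and a single bond at C5-C8. The C2-C5 double bond is drawn cis, with C9 and C8 on the same side of it. The two double bonds are conjugated, so the reactant is a diene with a methyl group at one end and the phenyl-bearing carbon at the other.

Now compare the two sides of the arrow. The phenyl ring stays on C4 and the trifluoromethyl group stays on C8. C9 has one hydrogen fewer in the product, and C4 has one hydrogen extra. That hydrogen is H9: H9-C9 breaks and H9-C4 forms. The carbon skeleton stays intact, so no carbon-carbon bond forms or breaks. C9-C2 rises to a double bond, and so does C5-C8. C2-C5 drops to a single bond, and so does C8-C4. The product is again a diene, now with a methylene end at C9 and a methylene group at C4 between the phenyl ring and C8. One hydrogen shift and four changes of bond order thus belong to one step, with one saddle point between the two structures.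

How high is that saddle point?

Energies are electronic, at B3LYP-D3(BJ)/def2-SVP; the barrier is counted from the minimum at the reactant end of the path; each number in a solvent rests on single points at the gas-phase geometries and is set against the gas phase; 0.5 kcal/mol or less counts as about the same.

For this hydrogen shift, the calculation finds a barrier of 33.2 kcal/mol in the gas phase.

Acetonitrile lowers the barrier by 0.7 kcal/mol in the conductor-like model and lowers it by 0.7 kcal/mol in SMD.

Toluene lowers the barrier by 0.4 kcal/mol in the conductor-like model and lowers it by 0.1 kcal/mol in SMD: both count as about the same as in the gas phase.

In the conductor-like model the barrier comes out about the same in acetonitrile and in toluene: 0.3 kcal/mol apart.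

By charge is meant the IAO charge.

The named atoms are the five chain carbons C9, C2, C5, C8 and C4 and the shifting hydrogen H9, and the bonds that change at them are H9-C4, which forms, H9-C9, which breaks, C9-C2 and C5-C8, which rise to double bonds, and C2-C5 and C8-C4, which drop to single bonds.

Signs aside, the named atoms bear about as much charge at the transition state as at the reactant end of the path.

Of every 100 steps computed alike whose named atoms bear about as much charge, signs aside, at the transition state, acetonitrile in the conductor-like model lowers the barrier in 48, leaves it about the same in 35 and raises it in 17: this step is one of the 48 with the lower barrier; in SMD acetonitrile lowers this step's barrier.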